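`CCC/[C:1](=[CH:4]/[CH-:5][N+:8](C)=[CH2:7])[CH3:10]`

At the two reacting carbons the drawing shows a methyl group, C10, on C1, which also bears a propyl group, and a methylene group, C7, on the positively charged N8, which also bears a methyl group: `CCC/[C:1](=[CH:4]/[CH-:5][N+:8](C)=[CH2:7])[CH3:10]>>CCC[C:1](/[CH:4]=[CH:5]\[N:8](C)[CH3:7])=[CH2:10]`. As drawn, from left to right, this step is a [1,6] shift of hydrogen from a methyl group, cis to the dipole on the far carbon of the vinyl group, to the methylene end of a vinyl azomethine ylide, giving an N-methyl-1-aminodiene. In the reactant, C1 is double-bonded to C4, and C4 carries one hydrogen and is joined to C5. C5 carries one hydrogen and the formal negative charge, and it is bonded to N8, which is double-bonded to C7. The product is a neutral diene whose four chain carbons are C10, C1, C4 and C5, with the amino nitrogen N8 on C5. On the product side H10-C7 is the new bond and H10-C10 is gone: H10 passes from C10 to C7. C10 is a methyl carbon in the reactant and a methylene carbon in the product, and C7 is a methylene carbon in the reactant and a methyl carbon in the product. C10-C1 rises to a double bond, and C1-C4 drops to a single bond. C4-C5 rises to a double bond, drawn with C1 and N8 cis, and N8-C7 drops to a single bond. Both levels are run on one set of geometries, from B3LYP-D3(BJ)/def2-SVP; the energies are electronic, in the gas phase; a reaction energy is the difference between the reactant and the product, each at its lowest located minimum. This step's reaction energy reads -21.4 kcal/mol at M06-2X/def2-TZVP and -23.4 kcal/mol at ωB97M-V/def2-TZVP: a shift of -2.0 kcal/mol. For this class (127 counted steps), the median shift is -1.7 kcal/mol and eight of ten fall between -2.6 kcal/mol and -1.0 kcal/mol; this step, one of those counted, lies inside that span. As to a further step of the class, take 1.7 kcal/mol off its reaction energy at M06-2X/def2-TZVP to estimate the one at ωB97M-V/def2-TZVP, allowing 0.9 kcal/mol, that span's farthest reach from its median; that margin is on the change of level alone; 0.9 kcal/mol of margin on a median of 1.7 kcal/mol is more than half: what carries to a further step is the direction of the shift more than its size. For this step the rule yields -21.4 kcal/mol less 1.7 kcal/mol, that is -23.1 kcal/mol, where ωB97M-V/def2-TZVP gives -23.4 kcal/mol, 0.3 kcal/mol away, inside the margin; if the 1.7 kcal/mol is left out, the gap comes to 2.0 kcal/mol.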